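Take the two dienes as drawn, `[CH2:4]=[CH:8]/[CH:7]=[CH:2]/SC` and `[CH2:4]=[CH:8]/[CH:7]=[CH:2]/C`. Each meets the same partner, `N#C/[CH:5]=[CH:9]/C#N`, which has one cyano group on C5 and another on C9. What differs between the two reactions? The group on C2 differs: methylthio in one diene, methyl in the other. The far end of the diene, C4, is a plain methylene end in both. Now read off the bonds. C2-C9 forms and C4-C5 forms, while C8-C7 rises to a double bond and C4-C8, C7-C2 and C5-C9 drop to single bonds. Count round C2, C7, C8, C4, C5 and C9 and you have a ring of six atoms in the product. The varied group therefore sits directly on an atom that gains a bond.

What would you expect from these structures alone? The forecaster reasoned that the methyl group would give the diene a small push as a donor. The forecaster argued that the sulfur lone pair would conjugate directly with the diene and donate much more strongly. The added size of the group at a reacting end should work against this, but the forecaster judged that it would reduce the advantage and reverse nothing. The forecaster concluded that the methylthio member would have the lower barrier. The forecaster guessed a size for the gap as well.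

Barriers are counted from the separated molecules; unless something else is named they are given in electronic energy, in the gas phase, at ωB97M-V/def2-TZVP//B3LYP-D3(BJ)/def2-SVP. On the order of the two members, the blind forecast that the methylthio member would have the lower barrier holds: the barrier in electronic energy above the separated molecules at ωB97M-V/def2-TZVP//B3LYP-D3(BJ)/def2-SVP in the gas phase for the methyl member, 14.8 kcal/mol, is higher than that for the methylthio member, 12.9 kcal/mol. The blind forecast of 3.0 kcal/mol for the gap by which the methylthio member would lie below the other, both barriers taken in electronic energy above the separated molecules at ωB97M-V/def2-TZVP//B3LYP-D3(BJ)/def2-SVP in the gas phase, came out 1.1 kcal/mol too large, which counts as a hit. Step from the methyl member to the methylthio member and the barrier in electronic energy above the separated molecules at ωB97M-V/def2-TZVP//B3LYP-D3(BJ)/def2-SVP in the gas phase of the methylthio member lies 1.9 kcal/mol below that of the methyl member.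

Now look at each transition state in turn. By bond order is meant the Wiberg bond order in the IAO basis, by charge the IAO charge, at B3LYP-D3(BJ)/def2-SVP. The varied group stands on C2. The bond to ask about next is C2-C9. In the calculation, C2-C9 at the transition state of the methylthio member, 2.38 Å, is longer than that bond at the transition state of the methyl member, 2.28 Å. The other new bond is C4-C5, at the methylene end. For this one, C4-C5 at the transition state of the methylthio member, 2.09 Å, is shorter than that bond at the transition state of the methyl member, 2.24 Å. How far has each bond come within its own member? At the transition state of the methylthio member, C4-C5 is further along than C2-C9, and C4-C5 and C2-C9 are about equally far along at the transition state of the methyl member. Where do the two stand on the path? The transition state is early in both members.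

What charge does the calculation put on the two atoms of C2-C9? The charge on C2 at the transition state of the methyl member, -0.07 e, is more positive than that at the transition state of the methylthio member, -0.21 e, and the charge on C9 at the transition state of the methylthio member, -0.20 e, is more negative than that at the transition state of the methyl member, -0.17 e. Turn to the atoms of the other new bond, and the two members are about the same in the charge on C4 and the charge on C5, all at the transition state.

And where does the step end? By the calculation, the reaction energy in electronic energy between the separate, relaxed molecules of the two sides at ωB97M-V/def2-TZVP//B3LYP-D3(BJ)/def2-SVP in the gas phase for the methylthio member, -46.7 kcal/mol, is higher than that for the methyl member, -48.3 kcal/mol.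

Does the C4-C5 distance at the transition state go along with the barrier here?

In this pair the lower barrier in electronic energy above the separated molecules at ωB97M-V/def2-TZVP//B3LYP-D3(BJ)/def2-SVP in the gas phase goes with the shorter C4-C5 distance at the transition state.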